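Groups at the reacting atoms, read off the drawing of `C[C:3](=[O:1])/[C:4](Oc1ccccc1)=[C:8](/C)[CH3:2]>>C/[C:3]([OH:1])=[C:4](\Oc1ccccc1)[C:8](C)=[CH2:2]`: in the reactant, C3 is a carbonyl carbon, double-bonded to O1, carrying a methyl group and joined to C4. C4 carries a phenoxy group through its oxygen and is double-bonded to C8. C8 carries two methyl groups, and one of these is C2, the carbon that holds H2.

As drawn, from left to right, this step is a [1,5] sigmatropic shift of hydrogen from a methyl group, cis to the carbonyl group, to the oxygen of an enone or enal, giving a dienol.

The reactant is an enone, and O1, C3, C4, C8 and C2 make an open chain in the drawing, with O1 at one end and H2 on C2 at the other. H2 passes from C2 to O1: H2-C2 breaks and H2-O1 forms. Along the chain, C3-O1 drops to a single bond, C8-C4 drops to a single bond, C2-C8 rises to a double bond and C4-C3 rises to a double bond. In the product, O1 is a hydroxyl oxygen on C3, C2 is a methylene end on C8, and the diene runs through C3, C4, C8 and C2, with the phenoxy group on C4.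

No structure was relaxed in a solvent model: each such model acts on the gas-phase geometries as they are; the zero of every barrier is the reactant at its lowest located minimum; the barriers told here are electronic energies, all at B3LYP-D3(BJ)/def2-SVP. This step has a barrier of 29.2 kcal/mol in the gas phase and one of 30.2 kcal/mol in a conductor-like polarizable continuum model of acetonitrile, and the shift is +1.0 kcal/mol. Looking at all 169 counted steps of this class, the median shift of the barrier is +1.1 kcal/mol; eight of ten lie between +0.7 kcal/mol and +1.5 kcal/mol; this step, itself counted, lies within that span. When a further step of the class is taken up, add 1.1 kcal/mol to the value in the gas phase, and the result estimates that step's barrier in the conductor-like model of acetonitrile, in most cases within 0.4 kcal/mol, the farthest that the span runs from its median; such a margin leaves the continuum model's own error aside. Carried out on this step, the rule gives 29.2 kcal/mol plus 1.1 kcal/mol, that is 30.3 kcal/mol; the barrier computed in the conductor-like model of acetonitrile is 30.2 kcal/mol, and that leaves 0.1 kcal/mol, inside the margin; with nothing added the gap would be 1.0 kcal/mol.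

How often such an estimate holds was counted on some computed cases of the class; for further cases it may hold less often.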